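Start with what sits at the two ends of this three-carbon chain: a trimethylsilyl group on one end, a difluoroboryl group on the other. Here is the step as drawn: `C[Si](C)(C)/[CH:7]=[CH:2]/[CH2:1][B:5](F)F>>C[Si](C)(C)[C@H:7]([CH:2]=[CH2:1])[B:5](F)F`. As drawn, from left to right, this step is a 1,3-borotropic shift of an allylboron compound.

Which atoms do you need to watch? Four of them: B5, C1, C2 and C7. In the reactant, B5 carries two fluorines and is bonded to C1, a methylene carbon with two hydrogens. C1 is bonded to C2, and C2 is joined to C7 by the double bond, which is drawn trans. C2 and C7 each carry one hydrogen, and C7 also carries the silicon of the trimethylsilyl group. The molecule as drawn has no stereocentre.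

What happens at the boron? B5-C1 breaks and B5-C7 forms. The difluoroboryl group keeps both its fluorines and changes its carbon partner, from one end of the chain to the other. And the double bond? C2-C7 drops to a single bond, and C1-C2 rises to a double bond. The silicon stays on C7, and you will find no change at any bond to silicon, fluorine or hydrogen.

What is new in the product? C7 now bears four different groups: a hydrogen, the trimethylsilyl group, the difluoroboryl group and a vinyl group made up of C2 and C1. It is a stereocentre, drawn with one definite configuration, and C1 is now a methylene end.

Both barriers are electronic energies in the gas phase, counted from the reactant at its lowest located minimum, on geometries from B3LYP-D3(BJ)/def2-SVP. This step's barrier reads 26.9 kcal/mol at M06-2X/def2-TZVP and 28.7 kcal/mol at ωB97M-V/def2-TZVP, a move by +1.8 kcal/mol. Eight of ten of the 131 steps of its class computed alike show a move between +1.2 kcal/mol and +1.8 kcal/mol, with a median of +1.5 kcal/mol: this step lies at the upper edge of that span. In eight of ten or more of these steps the class's median, added to the barrier at M06-2X/def2-TZVP, gave the barrier at ωB97M-V/def2-TZVP to within 0.3 kcal/mol: on a next step of the class computed alike allow for that much. On this step itself 26.9 kcal/mol with the median added gives 28.4 kcal/mol, 0.3 kcal/mol from the 28.7 kcal/mol at ωB97M-V/def2-TZVP: within that allowance; taken as it is, the barrier at M06-2X/def2-TZVP misses that at ωB97M-V/def2-TZVP by 1.8 kcal/mol; this step is one of the 131 steps counted.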